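Question: how high is the barrier of the step `C/[N+:9]([O-:6])=[CH:8]/C1CC1.C/[CH:3]=[CH:7]\CC#N>>C[N:9]1[O:6][C@H:3](C)[C@H:7](CC#N)[C@@H:8]1C1CC1`, and how far does that number depend on what is counted?

In `C/[N+:9]([O-:6])=[CH:8]/C1CC1`, N9 carries the positive charge and a methyl group, O6 on N9 carries the negative charge, and C8, double-bonded to N9, bears a cyclopropyl group. In `C/[CH:3]=[CH:7]\CC#N` the double bond joins C3, which bears a methyl group, to C7, which bears a cyanomethyl group. The bond C8-C7 forms and the bond O6-C3 forms. C8-N9 drops to a single bond, and C7-C3 drops to a single bond. The product `C[C@H]1ON(C)[C@@H](C2CC2)[C@H]1CC#N` holds a five-membered ring. As drawn, from left to right, this step is a 1,3-dipolar cycloaddition of a nitrone to an alkene. The path at issue runs through the exo transition state.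

The forecaster reasoned that a cis alkene with two substituents should have a barrier above that of a terminal alkene. It reasoned that a cyano group behind a methylene would activate the alkene only weakly. The substituent on the nitrone carbon would also add to the barrier. For the reaction energy, the forecaster reasoned that turning two pi bonds into two sigma bonds in a ring should release much energy. It expected the substituted alkene and the new ring to take back part of that gain.

Energies are given in electronic energy at ωB97M-V/def2-TZVP//B3LYP-D3(BJ)/def2-SVP in the gas phase and a barrier is counted from the separated molecules, unless something else is named. The calculation gives a barrier of 12.0 kcal/mol at ωB97M-V/def2-TZVP//B3LYP-D3(BJ)/def2-SVP in the gas phase, in electronic energy, above the separated molecules. As for that height, the blind forecast of 17.0 kcal/mol for the barrier in electronic energy above the separated molecules at ωB97M-V/def2-TZVP//B3LYP-D3(BJ)/def2-SVP in the gas phase proved 5.0 kcal/mol too high.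

Now the kind of energy. Zero-point energy is the vibrational energy that a molecule keeps even at absolute zero. Next comes a barrier of 13.5 kcal/mol at ωB97M-V/def2-TZVP//B3LYP-D3(BJ)/def2-SVP in the gas phase, in electronic energy with zero-point energy, above the separated molecules. The ladder continues with a barrier of 12.7 kcal/mol at ωB97M-V/def2-TZVP//B3LYP-D3(BJ)/def2-SVP in the gas phase, in enthalpy, above the separated molecules. Its following rung is a barrier of 28.2 kcal/mol at ωB97M-V/def2-TZVP//B3LYP-D3(BJ)/def2-SVP in the gas phase, in free energy (harmonic, 1 atm), above the separated molecules. The treatment of low modes yields a barrier of 27.9 kcal/mol at ωB97M-V/def2-TZVP//B3LYP-D3(BJ)/def2-SVP in the gas phase, in free energy (low modes after Grimme, 1 atm), above the separated molecules. A change of standard state yields a barrier of 26.3 kcal/mol at ωB97M-V/def2-TZVP//B3LYP-D3(BJ)/def2-SVP in the gas phase, in free energy (harmonic, 1 M), above the separated molecules. The last rung is a barrier of 26.0 kcal/mol at ωB97M-V/def2-TZVP//B3LYP-D3(BJ)/def2-SVP in the gas phase, in free energy (low modes after Grimme, 1 M), above the separated molecules.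

Now the level of theory. One set of structures, the saddle point and the minima on both sides as optimised at B3LYP-D3(BJ)/def2-SVP, gives a barrier in electronic energy above the separated molecules in the gas phase of 7.1 kcal/mol at B3LYP-D3(BJ)/def2-SVP, 10.6 kcal/mol at M06-2X/6-311+G(d,p), 7.9 kcal/mol at M06-2X/6-31G(d), 11.4 kcal/mol at PBE0-D3(BJ)/def2-TZVP and 12.0 kcal/mol at ωB97M-V/def2-TZVP. Taken one at a time, from B3LYP-D3(BJ)/def2-SVP to M06-2X/6-311+G(d,p)//B3LYP-D3(BJ)/def2-SVP the barrier, counted from the separated molecules, rises by 3.5 kcal/mol; both barriers are in electronic energy in the gas phase. Likewise, from B3LYP-D3(BJ)/def2-SVP to PBE0-D3(BJ)/def2-TZVP//B3LYP-D3(BJ)/def2-SVP the barrier, counted from the separated molecules, rises by 4.3 kcal/mol; both barriers are in electronic energy in the gas phase. For the remaining pair, from B3LYP-D3(BJ)/def2-SVP to M06-2X/6-31G(d)//B3LYP-D3(BJ)/def2-SVP the barrier, counted from the separated molecules, moves by 0.8 kcal/mol: the two values count as about the same; both barriers are in electronic energy in the gas phase.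

Last comes the medium. At B3LYP-D3(BJ)/def2-SVP, in electronic energy, a conductor-like polarizable continuum model of acetonitrile in place of the gas phase raises the barrier, counted from the separated molecules, by 4.8 kcal/mol; at B3LYP-D3(BJ)/def2-SVP, in electronic energy, the SMD (solvation model based on density) continuum model of acetonitrile in place of the gas phase raises the barrier, counted from the separated molecules, by 5.0 kcal/mol. At B3LYP-D3(BJ)/def2-SVP, in electronic energy, a conductor-like polarizable continuum model of toluene in place of the gas phase raises the barrier, counted from the separated molecules, by 2.6 kcal/mol; at B3LYP-D3(BJ)/def2-SVP, in electronic energy, the SMD (solvation model based on density) continuum model of toluene in place of the gas phase raises the barrier, counted from the separated molecules, by 3.7 kcal/mol.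

The step leads to the ring. The path shows a -24.0 kcal/mol reaction energy at ωB97M-V/def2-TZVP//B3LYP-D3(BJ)/def2-SVP in the gas phase, in electronic energy, between the minima at the two ends of the path. It also shows a -16.8 kcal/mol reaction energy at B3LYP-D3(BJ)/def2-SVP in the gas phase, in electronic energy, between the minima at the two ends of the path. The calculation adds a -35.1 kcal/mol reaction energy at ωB97M-V/def2-TZVP//B3LYP-D3(BJ)/def2-SVP in the gas phase, in electronic energy, between the separate, relaxed molecules of the two sides. The blind forecast of -27.0 kcal/mol for the reaction energy in electronic energy between the separate, relaxed molecules of the two sides at ωB97M-V/def2-TZVP//B3LYP-D3(BJ)/def2-SVP in the gas phase proved 8.1 kcal/mol too high.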